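Let us start with what stands on the board, `Brc1ccc([C@@H:9]([O:1][CH:6]=[CH2:3])[CH:2]=[CH2:7])cc1`. C9 carries three things: the bromophenyl ring, the ether oxygen O1, and the vinyl group made of C2 and C7. On the other side of O1 sits a second vinyl unit, C6 and C3. The bromine is at the opposite end of the ring from C9. To reach `Brc1ccc(/[CH:9]=[CH:2]\[CH2:7][CH2:3][CH:6]=[O:1])cc1`, the O1-C9 bond breaks and the C3-C7 bond forms. C6-O1 rises to a double bond, and C9-C2 rises to a double bond. C3-C6 drops to a single bond, and C2-C7 drops to a single bond. The reacting atoms close a ring of six at the transition state, and its shape is a boat.

What would we say with no number at hand? The forecaster reasoned that the aryl group on C9 should steady the carbon that lets go of oxygen, and that this should ease the climb. It thought the remote bromine would count for little. The forecaster argued that the boat arrangement should cost extra against a chair, and it reasoned that the aryl group would add to that penalty. For the reaction energy, the forecaster expected a clear release from trading an ether and an alkene for a carbonyl group. It expected the new alkene next to the ring to help, and it thought the cis geometry would trim that help.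

Now we need a convention: what follows is electronic energy at ωB97M-V/def2-TZVP on geometries from B3LYP-D3(BJ)/def2-SVP in the gas phase wherever nothing else is named, with each barrier counted from the reactant at its lowest located minimum. For the saddle point we then find a barrier of 36.6 kcal/mol in electronic energy above the reactant at its lowest located minimum at ωB97M-V/def2-TZVP//B3LYP-D3(BJ)/def2-SVP in the gas phase. On the height of the climb, the blind forecast of 29.0 kcal/mol for the barrier in electronic energy above the reactant at its lowest located minimum at ωB97M-V/def2-TZVP//B3LYP-D3(BJ)/def2-SVP in the gas phase lies 7.6 kcal/mol under the calculated value. The two ends of the step come next. The blind forecast of -19.0 kcal/mol for the reaction energy in electronic energy between the separate, relaxed molecules of the two sides at ωB97M-V/def2-TZVP//B3LYP-D3(BJ)/def2-SVP in the gas phase lies 1.0 kcal/mol under the calculated value and counts as a hit.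

That was the bare electronic number, and we can walk through the other kinds of energy. With the vibrational ground state included, going from electronic energy to electronic energy with zero-point energy at B3LYP-D3(BJ)/def2-SVP in the gas phase lowers the barrier, counted from the reactant at its lowest located minimum, by 1.4 kcal/mol. One rung on, going from electronic energy to enthalpy at B3LYP-D3(BJ)/def2-SVP in the gas phase lowers the barrier, counted from the reactant at its lowest located minimum, by 1.7 kcal/mol. Then the entropy term enters, and going from electronic energy to free energy (harmonic, 1 atm) at B3LYP-D3(BJ)/def2-SVP in the gas phase moves the barrier, counted from the reactant at its lowest located minimum, by 0.7 kcal/mol, which counts as about the same. The treatment of low modes after Grimme lets each vibration's entropy lie between that of a harmonic oscillator and that of a free rotor, closer to the rotor the softer the vibration, while zero-point energy and enthalpy stay harmonic. Handled that way, the same saddle point has a barrier of 35.8 kcal/mol in free energy (low modes after Grimme, 1 atm) above the reactant at its lowest located minimum at ωB97M-V/def2-TZVP//B3LYP-D3(BJ)/def2-SVP in the gas phase. For the change of standard state, going from electronic energy to free energy (low modes after Grimme, 1 M) at B3LYP-D3(BJ)/def2-SVP in the gas phase moves the barrier, counted from the reactant at its lowest located minimum, by 0.8 kcal/mol, which counts as about the same.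

There remains the starting point of the count. Following the path back from the saddle point to where it ends on the reactant side, we get a barrier of 31.8 kcal/mol in electronic energy above the minimum at the reactant end of the path at ωB97M-V/def2-TZVP//B3LYP-D3(BJ)/def2-SVP in the gas phase.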